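`C[C:6](C)(C)[CH:2](O)[NH:3][CH3:5]`

Five atoms, one ring. I trace it: C6, C2, N3, C5, H5, and back to C6. All the bonds that change in this step lie on that ring. Now the reaction as drawn: `C[C:6](C)(C)[CH:2](O)[NH:3][CH3:5]>>O[CH-:2][NH+:3]=[CH2:5].C[CH:6](C)C`.

I take the left side. The reactant is `[CH3:5][NH:3][CH:2](O)[C:6](C)(C)C`. C2 carries a hydroxyl group, one hydrogen, N3 and C6. C6 carries three methyl groups. N3 carries its own hydrogen and the methyl carbon C5. H5 is one of the three hydrogens on C5.

Now the right side. I see two molecules. One is `C[CH:6](C)C`, which holds C6 with its three methyl groups, and the former H5 is bonded to C6 there. The other is `[CH2:5]=[NH+:3][CH-:2]O`, a chain of C2, N3 and C5. It has formal charges: minus on C2, plus on N3. The hydroxyl group stays on C2.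

Time to count. Two bonds break: C6-C2 and C5-H5. One bond forms: C6-H5. C5-N3 rises to a double bond. H5 travels from C5 to C6. The carbon framework of the reactant is cut in two at C2.

I fix my terms now. The bond orders are of Wiberg's kind, in the IAO basis. Also, energies are given in electronic energy at B3LYP-D3(BJ)/def2-SVP in the gas phase, unless something else is named, and a barrier is counted from the minimum at the reactant end of the path.

Three things are open for me. Where on the path does the transition state lie? How high is the climb to it? Do the two bonds to H5 change together or one after the other?

I follow three bonds from here on: C6-H5, C6-C2 and C5-H5. I begin at a point near the start of the stretch. 2% into the stretch of the path in which the bonds change, the electronic energy at B3LYP-D3(BJ)/def2-SVP in the gas phase stands at 34.5 kcal/mol above the minimum at the reactant end of the path; C6-H5 is 2.58 Å long (bond order 0.01), C6-C2 is 1.90 Å long (0.80), C5-H5 is 1.10 Å long (0.94).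

Next I go looking for the saddle point. Where is it? The transition state comes at 81% of the stretch of the path in which the bonds change. And judged by the bonds? Judged by how far the bond changes have come, the transition state is central.

I stop there and inspect the same three bonds. H5 is the atom to watch, with its two partners C5 and C6. 81% into the stretch of the path in which the bonds change, the electronic energy at B3LYP-D3(BJ)/def2-SVP in the gas phase stands at 82.9 kcal/mol above the minimum at the reactant end of the path; C6-H5 is 1.47 Å long (bond order 0.42), C6-C2 is 2.72 Å long (0.25), C5-H5 is 1.35 Å long (0.52).

The point at 81% of that stretch is not the path's end: its energy stands 29.9 kcal/mol above the minimum at the product end of the path. The step has a 53.0 kcal/mol reaction energy in electronic energy between the minima at the two ends of the path at B3LYP-D3(BJ)/def2-SVP in the gas phase.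

How high is the climb itself? I write down a barrier of 82.9 kcal/mol in electronic energy above the minimum at the reactant end of the path at B3LYP-D3(BJ)/def2-SVP in the gas phase. Right beside it I put a barrier of 92.8 kcal/mol in electronic energy above the minimum at the reactant end of the path at ωB97M-V/def2-TZVP//B3LYP-D3(BJ)/def2-SVP in the gas phase.

Two bond questions remain. Where does the carbon-carbon bond stand against the two bonds to H5 at the saddle point? C6-C2 is further along than C6-H5 at the transition state, and C6-C2 is further along than C5-H5 at the transition state.

Now H5 itself, my last question. Does it let go of C5 and take up C6 as one motion, or in two separate moves? Along the path C5-H5 and C6-H5 change together. This step's reaction energy is better taken from ωB97M-V/def2-TZVP, which on the same geometries gives +61.1 kcal/mol.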